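The bonds to be made and broken are read from the labelled reaction `c1cncc([C:1](/[CH:4]=[CH:5]/COC[CH:9]=[CH2:2])=[CH2:3])c1>>c1cncc([C:1]2=[CH:4][C@@H:5]3COC[C@H:9]3[CH2:2][CH2:3]2)c1`. The step drawn here, read from left to right, is an intramolecular Diels-Alder reaction. Two bonds form, C5-C9 and C3-C2, and no bond breaks outright. Of the double bonds of the reactant, C5-C4 drops to a single bond, C1-C3 drops to a single bond and C9-C2 drops to a single bond, while C4-C1 rises to a double bond. The reactant is one molecule that holds both reacting units. Its diene runs over the four carbons C3, C1, C4 and C5, with C1 and C4 joined by a single bond as drawn. C3 is a terminal methylene carbon with two hydrogens. C1 carries no hydrogen; it bears a pyridine ring, attached through a carbon separated from the ring nitrogen by one further ring carbon. C4 and C5 each bear one hydrogen. C5 also bears a tether of three atoms, a methylene group, an ether oxygen and a second methylene group, which ends at C9. C9 bears one hydrogen and is doubly bonded to C2, a terminal methylene carbon. The product holds a new six-membered carbocycle, with its double bond between C1 and C4 and the pyridine ring on C1. The three tether atoms with C5 and C9 make up a five-membered ring containing oxygen, fused to the carbocycle at the new bond between C5 and C9. C5 and C9 are now stereocentres, each with one hydrogen. On geometries from B3LYP-D3(BJ)/def2-SVP throughout: electronic energies in the gas phase, with barriers from the reactant at its lowest located minimum. At B3LYP-D3(BJ)/def2-SVP this step's barrier is 21.1 kcal/mol, at B3LYP-D3(BJ)/def2-TZVP 23.6 kcal/mol: a move by +2.5 kcal/mol. Of its class 329 steps are computed alike: for them that move has a median of +2.9 kcal/mol, and eight of ten lie between +1.6 kcal/mol and +4.2 kcal/mol: this step lies inside that span. The barrier at B3LYP-D3(BJ)/def2-SVP with the class's median added came within 1.3 kcal/mol of the barrier at B3LYP-D3(BJ)/def2-TZVP in eight of ten or more of these steps: allow for as much on a next step of the class. For this step too the sum came within the allowance: 24.0 kcal/mol, 0.4 kcal/mol from its barrier at B3LYP-D3(BJ)/def2-TZVP.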